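`c1([C:6](/[CH:3]=[CH:2]/c2c(nc(n2C)CCCC)Cl)=O)sc(Cl)cc1.[S-:1]CC(=O)OC`

How high is the barrier of this step, and how long is C2-S1 at its transition state? The drawn structures are `c1([C:6](/[CH:3]=[CH:2]/c2c(nc(n2C)CCCC)Cl)=O)sc(Cl)cc1.[S-:1]CC(=O)OC>>[CH:3](=[C:6](/c1sc(cc1)Cl)[O-])/[C@H:2]([S:1]CC(OC)=O)c1c(Cl)nc(CCCC)n1C`. In the substrate, a double bond joins C2 and C3. C2 carries the imidazole ring, while C6 carries the carbonyl oxygen and the chlorothiophene ring. The thioglycolate thiolate bears its negative charge on S1. In the product, the new bond C2-S1 forms, C2-C3 drops to a single bond, C3-C6 rises to a double bond and the carbonyl bond from C6 to oxygen drops to a single bond. The negative charge there sits on the oxygen attached to C6. As drawn, the step is a conjugate addition of a thiolate to an unsaturated carbonyl compound.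

The forecaster was shown the drawings, the changing bonds, the method and the questions, but no number. The forecaster reasoned that in the gas phase much of the usual cost of bringing an anion to an electrophile should disappear. The forecaster pictured the thiolate and the substrate as bound to each other through an attraction of ion and dipole. The forecaster judged that a soft, polarisable sulfur nucleophile should face only a small intrinsic barrier. The forecaster mistakenly held that the chlorothiophene ring should help by delocalising the developing enolate charge, which is in fact shared by the oxygen and C3 and cannot spread by resonance into a ring on C6. The ester group should make the thiolate a weaker nucleophile. The imidazole ring should lose part of its conjugation with the alkene on attack. The forecaster concluded that these opposing effects would leave a real barrier. The forecaster expected C2-S1 to be long at the saddle point, because anionic sulfur should interact at long range and the alkene should need only partial pyramidalisation at C2.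

For the energies, the measure is gas-phase electronic energy, from the partners' complex. The origin of both geometries and energies is the neural network potential OrbMol v2. The potential approximates ωB97M-V with def2-TZVPD. Geometries and energies both include a correction from a small network taught on related steps at the potential's target DFT level. The step has an activation barrier of 9.1 kcal/mol. The blind guess of 7.0 kcal/mol for the barrier proved 2.1 kcal/mol too low. The balance of the step is a 7.0 kcal/mol reaction energy from start to end of the path. One conformer and arrangement of the partners was followed, and a lower one may exist.

The next question is the bonding at the saddle point. GFN2-xTB supplied both the charges and the Wiberg bond orders. The computed structure has a bond order of 0.54 for C2-S1 in the transition structure, a bond order of 1.30 for C2-C3 and a bond order of 1.30 for C3-C6. For the finished bond, the calculation places C2-S1 at 1.91 Å at the product end. The forming bond comes to C2-S1 at 2.16 Å in the transition structure. The forecast of 2.40 Å for C2-S1 ended up 0.24 Å too long. In one direction, forward or back, the barrier lies near the method's error. The saddle point lies below the separated partners.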